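`C[C:8]1=[CH:1][CH:5]=[CH:4][C@@H:2]1[SiH3:6]`

Student: Where does the silyl group go in this five-membered ring, and how far does the barrier for that step differ from one calculation to the next?

Tutor: Begin with what sits where. The silyl group stands on C2, the one saturated carbon of the ring, and C2 also carries a hydrogen. One neighbour of C2 is C8, which bears the methyl group. The other neighbour is C4, which bears a hydrogen, as do C5 and C1, the remaining two ring carbons. The whole reaction as drawn is `C[C:8]1=[CH:1][CH:5]=[CH:4][C@@H:2]1[SiH3:6]>>C[C:8]1=[CH:2][C@@H:4]([SiH3:6])[CH:5]=[CH:1]1`.

Now walk round the ring at each end. On the left the five carbons run C2, C8, C1, C5, C4 and back to C2, with a double bond at C1-C8 and another at C4-C5. On the right the same five carbons stand in the same order, and the silyl group stands on C4. C4 is now the saturated carbon, with its hydrogen still in place, and C2 has joined the double bonds. So the group has passed from one ring carbon to its neighbour, and the ring itself stays whole.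

Si6 is the atom that changes partner: Si6-C2 breaks and Si6-C4 forms in the same step. Four ring bonds change as well. C2 has lost its silyl group, and C2-C8 rises to a double bond and C1-C8 drops to a single bond. C4 has taken up the silyl group, and C4-C5 drops to a single bond and C5-C1 rises to a double bond. The methyl group stays on C8 at both ends, and C8 stays doubly bonded, with C2 as its partner in place of C1.

What remains is the height of the saddle point between these two structures. No structure was relaxed in a solvent: each number there rests on single points at the gas-phase geometries and is set against the gas phase; energies are electronic, at B3LYP-D3(BJ)/def2-SVP, the barrier counted from the minimum at the reactant end of the path; 0.5 kcal/mol or less counts as about the same. The calculation finds a barrier of 14.9 kcal/mol in the gas phase. The conductor-like model lowers the barrier by 0.1 kcal/mol in acetonitrile and lowers it by 0.1 kcal/mol in toluene: both count as about the same as in the gas phase. SMD lowers the barrier by 0.2 kcal/mol in acetonitrile and leaves it unchanged to the tenth of a kcal/mol in toluene: both count as about the same as in the gas phase. Which of the two continuum models is used, the conductor-like one or SMD, moves the barrier by no more than 0.5 kcal/mol for either solvent. By charge is meant the IAO charge. The labelled atoms are the five ring carbons C1, C2, C4, C5 and C8 and the silicon Si6 of the silyl group; at them Si6-C2 breaks, Si6-C4 forms, C2-C8 and C5-C1 rise to double bonds, and C4-C5 and C1-C8 drop to single bonds. The labelled atoms bear about as much charge, whatever its sign, at the transition state as at the reactant end of the path. Of every 100 steps computed alike whose labelled atoms bear about as much charge, signs aside, at the transition state, acetonitrile in the conductor-like model lowers the barrier in 48, leaves it about the same in 35 and raises it in 17: this step is one of the 35 with about the same barrier; in SMD acetonitrile leaves this step's barrier about the same.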